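`CO[B:7](OC)[CH2:3][C:6]#[CH:4].CC(=O)OC[CH:5]=[O:8]>>CO[B:7](OC)[O:8][C@H:5](COC(C)=O)[CH:4]=[C:6]=[CH2:3]`

`CO[B:7](OC)[CH2:3][C:6]#[CH:4].CCC[CH:5]=[O:8]>>CCC[C@H:5]([CH:4]=[C:6]=[CH2:3])[O:8][B:7](OC)OC`

One class holds both reactions shown: taken from left to right as drawn, either one is a propargylboration of an aldehyde, in which the far end of the triple bond takes the carbonyl carbon over a ring of six.

The single change between the two structures is the group on C5: an acetoxymethyl group in the acetoxymethyl member, a propyl group in the propyl member. The left-hand side of each reaction holds two molecules. One is the same boron compound in both members: B7 carries two methoxy groups and the methylene carbon C3, and C3 is bound to C6, which shares a terminal triple bond with C4. The other is an aldehyde, with C5 as its carbonyl carbon and O8 as its carbonyl oxygen. The right-hand side of each reaction holds one molecule, in which B7 carries three oxygen atoms, and O8 links B7 to C5. C5 also bears the chain of C4, C6 and C3, joined by two consecutive double bonds. Two bonds are new on this side, C4-C5 and B7-O8, and the C3-B7 bond is gone. O8-C5 drops to a single bond, C6-C3 rises to a double bond, and C4-C6 is a double bond in place of the triple bond. On both sides the changed group stands directly on C5, an atom whose bonds change. In the acetoxymethyl group, only the methylene carbon is bound to C5; the acetate unit lies further off. In the propyl group, the chain's end carbon is bound to C5, and its other two carbons lie further off.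

The same structures, those optimised in the gas phase, are used in both media; one definition serves both members: right-hand side less left-hand side, taken between the separate, relaxed molecules of the two sides; lower means further towards the negative; at 1.0 kcal/mol or less apart, two reaction energies are too close to call; neither the kind of energy nor the level changes: each number is an electronic reaction energy at B3LYP-D3(BJ)/def2-SVP. Taken in the gas phase, the reaction energy is -51.8 kcal/mol in the acetoxymethyl member's case and -47.5 kcal/mol in the propyl member's, so that the acetoxymethyl member lies 4.3 kcal/mol lower. For the reaction energy in a conductor-like polarizable continuum model of toluene the calculation returns -49.2 kcal/mol for the acetoxymethyl member and -44.9 kcal/mol for the propyl member, so that the acetoxymethyl member lies 4.3 kcal/mol lower. Subtracting the acetoxymethyl member's reaction energy from the propyl member's gives the energy of a formal exchange: the propyl member's reaction forwards, the acetoxymethyl member's backwards. From the gas phase to the conductor-like model of toluene, +2.6 kcal/mol is the shift of the acetoxymethyl member's reaction energy and +2.6 kcal/mol that of the propyl member's; the difference is +4.3 kcal/mol both times: unchanged to the tenth. For 37 counted pairs from 41 reactions of the class, the median shift of a reaction energy is 1.9 kcal/mol in size, the median change of a difference 0.2 kcal/mol; eight in ten differences change by 0.4 kcal/mol or less; ranking is possible in the gas phase for 26 pairs: in the conductor-like model of toluene the ranking comes out the same in 26, opposite in none, too close to call in none; the pairs counted for the class include this pair. Looking ahead to the next pair of this class, carry the difference in the gas phase over unchanged; eight times out of ten the difference in the conductor-like model of toluene lies within 0.4 kcal/mol of that; of the 26 ranked pairs the ranking survives in 26; a difference changes by 0.2 kcal/mol in the median, a reaction energy on its own shifts by 1.9 kcal/mol: at least twice as much; whether the continuum model is right in itself, these counts do not say. In this pair the difference is the same to the tenth at both settings, within the rule's 0.4 kcal/mol; in the gas phase as in the conductor-like model of toluene, the lower reaction energy belongs to the acetoxymethyl member.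

How often such an estimate holds was counted on some computed cases of the class; for further cases it may hold less often.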